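`C/[N:5]=[N+:3](\C)[N-:7]C(=O)C(F)(F)F.C[Se][CH:1]=[CH2:4]>>C[Se][C@@H:1]1[N:5](C)[N:3](C)[N:7](C(=O)C(F)(F)F)[CH2:4]1`

`COC(=O)[N-:7]/[N+:3](C)=[N:5]/C.C[Se][CH:1]=[CH2:4]>>COC(=O)[N:7]1[N:3](C)[N:5](C)[C@@H:1]([Se]C)[CH2:4]1`

Taken from left to right as drawn, the one reaction is a 1,3-dipolar cycloaddition of an azimine to an alkene and so is the other.

The one change: N7 carries a trifluoroacetyl group in the trifluoroacetyl member and a methoxycarbonyl group in the methoxycarbonyl member. Left-hand side, for both members: two separate molecules. One is the azimine, a chain of three nitrogens N5, N3, N7, with a double bond N5-N3, a formal plus on N3, a formal minus on N7, and a methyl group on each of N5 and N3. The other is the alkene, C1 double-bonded to C4, with a methylseleno group on C1 and C4 as the methylene end. Right-hand side: one molecule, a saturated five-membered ring running C1, N5, N3, N7, C4 and back to C1. N5-C1 and N7-C4 are the two new bonds. No bond breaks. N5-N3 drops to a single bond, C1-C4 drops to a single bond, and the formal charges on N3 and N7 are gone. Now the changed group. On the left it sits directly on N7, the negative end of the chain; on the right it sits directly on N7 as well, here a ring atom. So it stands on an atom whose bonds change, with N7-C4 as the new bond there. Both groups attach through a carbonyl carbon. The atoms that differ start on that carbon: a trifluoromethyl group in the trifluoroacetyl member, a methoxy group in the methoxycarbonyl member.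

Reaction energies are ranked with their signs, the more negative being the lower, and not ranked at 1.0 kcal/mol or less apart; both reaction energies are defined alike: the difference between the separate, relaxed molecules of the two sides, with the left-hand side subtracted; structures are not part of the comparison: reactants and products are those optimised at B3LYP-D3(BJ)/def2-SVP for both levels; what is compared throughout is the electronic reaction energy in the gas phase.

At B3LYP-D3(BJ)/def2-SVP the reaction energy of the trifluoroacetyl member is -45.2 kcal/mol and that of the methoxycarbonyl member -45.3 kcal/mol; with a difference of 0.1 kcal/mol no lower member is named.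

Taken at ωB97M-V/def2-TZVP, the reaction energy is -45.0 kcal/mol in the trifluoroacetyl member's case and -47.1 kcal/mol in the methoxycarbonyl member's: a difference of 2.1 kcal/mol, and the methoxycarbonyl member lies lower.

On paper, the methoxycarbonyl member's reaction forwards and the trifluoroacetyl member's backwards add up to an exchange, whose energy is the methoxycarbonyl member's reaction energy less the trifluoroacetyl member's.

On going from B3LYP-D3(BJ)/def2-SVP to ωB97M-V/def2-TZVP the reaction energy of the trifluoroacetyl member shifts by +0.2 kcal/mol, the one of the methoxycarbonyl member by -1.8 kcal/mol; the difference was -0.1 kcal/mol and becomes -2.1 kcal/mol: a change of 2.0 kcal/mol.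

In this class, where 289 pairs of 214 reactions are counted, the median shift of a reaction energy is 1.4 kcal/mol in size, the median change of a difference 0.8 kcal/mol; eight in ten differences change by 1.4 kcal/mol or less; a lower member can be named at B3LYP-D3(BJ)/def2-SVP in 224 pairs: at ωB97M-V/def2-TZVP the same member is lower in 203, the other in none, and the call is too close in 21; this pair was itself counted.

If a further pair from the class is to be judged, take the difference at ωB97M-V/def2-TZVP to be its value at B3LYP-D3(BJ)/def2-SVP: within 1.4 kcal/mol of that value eight times out of ten; in 203 of the 224 ranked pairs the lower member stays the same; one reaction energy alone shifts by 1.4 kcal/mol in the median, more than the 0.8 kcal/mol of a difference but short of double; whether either level is right in itself, these counts do not say.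

This pair's own difference changes by 2.0 kcal/mol between the two settings, outside the rule's 1.4 kcal/mol; the call is too close at B3LYP-D3(BJ)/def2-SVP; at ωB97M-V/def2-TZVP the lower reaction energy belongs to the methoxycarbonyl member.

How often such an estimate holds was counted on some computed cases of the class; for further cases it may hold less often.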